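A: On seeing `CC1(C)CC1(N)OC(=O)O` next to `CC(C)(CC(N)=O)C(=O)O`, the forecaster thought of an acyl carbon shifting from oxygen to carbon while a three-membered ring opens.

B: Let us fix the atoms. What do the drawn structures say?

A: The labelled reaction is `C[C:4]1(C)C[C:7]1(N)[O:5][C:3](=O)O>>C[C:4](C)(C[C:7](N)=[O:5])[C:3](=O)O`. In the reactant C7 and C4 are ring atoms, and C7 bears an amino group and O5. O5 is bonded to C3. C4 bears two methyl groups. Between reactant and product C7-C4 breaks, C3-O5 breaks and C4-C3 forms. In the product C7-O5 is drawn as a double bond, next to the amino group, and C3 is the carbon of a carboxylic acid group on C4.

B: And the reacting atoms at the saddle point?

A: C3, C4, C7 and O5 form a ring of four atoms there.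

B: How did the forecaster reason toward a barrier?

A: The forecaster argued that the amino group would push electron density toward O5 and so steady positive character at C7. It reasoned that this should weaken C7-C4. The forecaster thought that the two methyl groups would help C4 to receive C3. Opening the small ring was expected to make the stretch of C7-C4 cheaper. Against that, the forecaster pictured C3 squeezed between O5 and C4 with three bonds changing at once, and it reasoned that the barrier should be costly despite the driving force.

B: And the geometry?

A: The forecaster expected C7-C4 to be well broken and C3-O5 to be clearly stretched but not gone. It reasoned that breaking and forming would each stand near the middle of their change. The forecaster judged that the driving force would be balanced by the demands of the tight shift, so it expected a central transition state.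

B: Then the calculation. What does the saddle point look like?

A: The calculation gives lengths of 2.24 Å for C4-C3 and 2.06 Å for C7-C4 and 1.46 Å for C3-O5 at the transition state.

B: Lengths alone say little about bonding. What stands behind the bond orders?

A: On definitions: the charges are IAO charges and the bond orders are of Wiberg's kind, in the IAO basis, at B3LYP-D3(BJ)/def2-SVP on the data set's geometries. The calculation then gives a bond order of 0.30 for C7-C4 at the transition state and a bond order of 0.78 for C3-O5. On how far each has come: C7-C4 has made 68% of its change in bond order, and C3-O5 has made 28% of its change in bond order. For the new bond, C4-C3 has made 33% of its change in bond order.

B: And the mean?

A: The calculation says that on average the three forming and breaking bonds stand at 43% of their change in bond order, with a synchronicity of 0.71 at the transition state.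

B: Do the charges show anything at C7 and C4?

A: The calculation gives C7 with a charge of 0.43 e at the transition state and C4 with a charge of -0.11 e.

B: Now the energies. By what convention?

A: For all of them, the level is B3LYP-D3/TZVP in the gas phase and the energies are given in electronic energy, unless something else is named; a barrier is counted from the reactant as the data set optimised it on its own. The RGD1 data set reports no path followed from this saddle point at a DFT level; it assigned the saddle point to this reaction with a trained classifier; the energies, at B3LYP-D3/TZVP, are the set's own, and the bond orders and charges are ours, at B3LYP-D3(BJ)/def2-SVP on the set's geometries.

B: How high is the climb?

A: The calculation gives a barrier of 54.9 kcal/mol in electronic energy at B3LYP-D3/TZVP in the gas phase (above the reactant as the data set optimised it on its own).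

B: And the two sides against each other?

A: The calculation gives a reaction energy in electronic energy at B3LYP-D3/TZVP in the gas phase (between the molecules of the two sides, each as the data set optimised it on its own) that comes to -34.2 kcal/mol. For the way back it gives a reverse barrier in electronic energy at B3LYP-D3/TZVP in the gas phase (above the product as the data set optimised it on its own) that comes to 89.1 kcal/mol.

B: Take the verdicts one at a time. The barrier?

A: On the barrier: the blind forecast of 46.0 kcal/mol for the barrier in electronic energy at B3LYP-D3/TZVP in the gas phase (above the reactant as the data set optimised it on its own) came out 8.9 kcal/mol too low.

B: The ring bond?

A: On C7-C4: the blind forecast of 2.05 Å for C7-C4 at the transition state came out 0.01 Å too short, which counts as a hit.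

B: The carbon-oxygen bond that breaks?

A: On C3-O5: the forecast of 1.85 Å for C3-O5 came out 0.39 Å too long.

B: And the position of the transition state?

A: On the position: the blind forecast that the transition state would be central holds: this is a central transition state.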